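Carbamoyl member: `C[C:5]([O:2][C@@H:7](C(N)=O)[CH:1]=[CH2:6])=[CH2:4]>>C[C:5](=[O:2])[CH2:4][CH2:6]/[CH:1]=[CH:7]\C(N)=O`

Acetyl member: `CC(=O)[C@@H:7]([CH:1]=[CH2:6])[O:2][C:5](C)=[CH2:4]>>CC(=O)/[CH:7]=[CH:1]\[CH2:6][CH2:4][C:5](C)=[O:2]`

Read from left to right, both reactions drawn here are of one class: each is a Claisen-type [3,3]-sigmatropic rearrangement of an allyl vinyl or allyl aryl ether, sulfide or amine.

One group separates the two structures: the carbamoyl member bears a carbamoyl group on C7, and the acetyl member bears an acetyl group on that same atom. Everything else in the two reactants is alike. Each is an ether with O2 as its oxygen. On one side O2 is bonded to C5, which carries a methyl group and a double bond to the methylene carbon C4. On the other side O2 is bonded to C7, a stereocentre that holds one hydrogen, the varied group and a vinyl unit, C1 double-bonded to the terminal carbon C6. In both reactions the new bond C4-C6 forms and O2-C7 breaks. In the same step C5-O2 rises to a double bond, C7-C1 rises to a double bond, C4-C5 drops to a single bond and C1-C6 drops to a single bond. The varied group stands directly on C7, an atom of the bond that breaks, and its own atoms take no part in the bond changes. Each product is an open chain: a methyl ketone at C5, then the methylene carbons C4 and C6, then the C7-C1 double bond, with the varied group on C7. The carbamoyl member ends as a keto amide, the acetyl member as an unsaturated diketone.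

A barrier means, for both members, the height above the reactant at its lowest located minimum; the barriers are given in electronic energy, all of them at B3LYP-D3(BJ)/def2-SVP; one set of geometries, from the gas phase, serves both media; two barriers that lie 1.0 kcal/mol or less apart count as too close to call. In the gas phase the barrier is 25.4 kcal/mol for the carbamoyl member and 24.1 kcal/mol for the acetyl member: the two lie 1.3 kcal/mol apart, and the acetyl member has the lower barrier. The carbamoyl member comes to a barrier of 25.8 kcal/mol in a conductor-like polarizable continuum model of acetonitrile, the acetyl member to one of 23.2 kcal/mol, a gap of 2.6 kcal/mol with the acetyl member as the lower. With the change of medium the carbamoyl member's barrier moves by +0.4 kcal/mol and the acetyl member's by -0.9 kcal/mol; with its sign, as the acetyl member's barrier less the carbamoyl member's, the gap reads -1.3 kcal/mol and then -2.6 kcal/mol: a move of 1.3 kcal/mol. With 1,479 pairs of 1,517 reactions of this class counted, a barrier's move has a median size of 1.3 kcal/mol, a gap's move one of 0.4 kcal/mol, and eight of ten gaps move by no more than 1.0 kcal/mol; of the 855 pairs whose gap is called in the gas phase, the order in the conductor-like model of acetonitrile is the same in 730, the reverse in 1 and too close to call in 124; the count takes in this pair too. For a further pair of this class, carry the gap over from the gas phase to the conductor-like model of acetonitrile unchanged and allow 1.0 kcal/mol, which covers eight cases of ten; against a gap's 0.4 kcal/mol, a barrier's own median move is 1.3 kcal/mol: twice as much or more; these numbers leave aside how near the continuum model comes to the truth. This pair's gap moves by 1.3 kcal/mol, beyond the allowance of 1.0 kcal/mol; the order of the two holds, with the acetyl member the lower in the gas phase as in the conductor-like model of acetonitrile.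

How often such an estimate holds was counted on some computed cases of the class; for further cases it may hold less often.

On the same geometries the more reliable ωB97M-V/def2-TZVP gives gas-phase barriers of 32.6 kcal/mol for the carbamoyl member and 32.1 kcal/mol for the acetyl member.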